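Notes to self, the fluorinated tetraene. The drawn step: `FC(F)[C:4](/[CH:9]=[CH:8]\[CH:5]=[CH:10]/[CH:2]=[CH2:7])=[CH2:3]>>FC(F)/[C:4]1=[CH:9]/[CH:8]=[CH:5]\[CH:10]=[CH:2]/[CH2:7][CH2:3]1`. The difluoromethyl group sits on C4, and C4 also carries the methylene end C3. The other end of the chain, C7, is a plain methylene joined to C2. Neither end carries any other group. Between the two ends, C7-C3 forms. C4-C3 drops to a single bond, and C9-C4 rises to a double bond. Along the rest of the chain, C8-C9 drops to a single bond, C5-C8 rises to a double bond, C10-C5 drops to a single bond, C2-C10 rises to a double bond, and C7-C2 drops to a single bond. The product is an eight-membered ring with three double bonds, and the difluoromethyl group stays on a ring carbon.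

The step drawn here, read from left to right, is an 8 pi electrocyclic ring closure of an octatetraene. The barrier is counted from the lowest conformer of the tetraene; the reactant end of the computed path is a coiled form of the chain that lies above that conformer, so a height counted from that end is smaller and is not the barrier of the reaction.

What is open: how high is the saddle point, and which numbers can all be called its barrier? How does that height respond when the kind of energy changes? Where does the step end up?

To fix the footing: energies are given in electronic energy at ωB97M-V/def2-TZVP//B3LYP-D3(BJ)/def2-SVP in the gas phase and a barrier is counted from the reactant at its lowest located minimum, unless something else is named. The tetraene faces a barrier of 12.0 kcal/mol in electronic energy above the reactant at its lowest located minimum at ωB97M-V/def2-TZVP//B3LYP-D3(BJ)/def2-SVP in the gas phase.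

Zero-point energy is the vibrational energy a molecule keeps even in its lowest vibrational state. With that term in, the climb comes to a barrier of 12.4 kcal/mol in electronic energy with zero-point energy above the reactant at its lowest located minimum at ωB97M-V/def2-TZVP//B3LYP-D3(BJ)/def2-SVP in the gas phase. Side by side, at B3LYP-D3(BJ)/def2-SVP in the gas phase, electronic energy with zero-point energy in place of electronic energy moves the barrier, counted from the reactant at its lowest located minimum, by 0.4 kcal/mol: the two values count as about the same.

Enthalpy is next, with a barrier of 11.6 kcal/mol in enthalpy above the reactant at its lowest located minimum at ωB97M-V/def2-TZVP//B3LYP-D3(BJ)/def2-SVP in the gas phase. Free energy then comes in, and the harmonic treatment gives a barrier of 13.8 kcal/mol in free energy (harmonic, 1 atm) above the reactant at its lowest located minimum at ωB97M-V/def2-TZVP//B3LYP-D3(BJ)/def2-SVP in the gas phase. As a shift, at B3LYP-D3(BJ)/def2-SVP in the gas phase, free energy (harmonic, 1 atm) in place of electronic energy raises the barrier, counted from the reactant at its lowest located minimum, by 1.8 kcal/mol. Swapping in the other treatment of the low modes brings a barrier of 13.5 kcal/mol in free energy (low modes after Grimme, 1 atm) above the reactant at its lowest located minimum at ωB97M-V/def2-TZVP//B3LYP-D3(BJ)/def2-SVP in the gas phase. As a shift again, at B3LYP-D3(BJ)/def2-SVP in the gas phase, free energy (low modes after Grimme, 1 atm) in place of electronic energy raises the barrier, counted from the reactant at its lowest located minimum, by 1.5 kcal/mol.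

The standard state is the remaining thing to vary. The harmonic route gives a barrier of 13.8 kcal/mol in free energy (harmonic, 1 M) above the reactant at its lowest located minimum at ωB97M-V/def2-TZVP//B3LYP-D3(BJ)/def2-SVP in the gas phase, and the low-mode route gives a barrier of 13.5 kcal/mol in free energy (low modes after Grimme, 1 M) above the reactant at its lowest located minimum at ωB97M-V/def2-TZVP//B3LYP-D3(BJ)/def2-SVP in the gas phase.

Now the end of the step. The closure shows a reaction energy of -25.5 kcal/mol in electronic energy between the minima at the two ends of the path at ωB97M-V/def2-TZVP//B3LYP-D3(BJ)/def2-SVP in the gas phase. The path also shows a reaction energy of -23.4 kcal/mol in electronic energy between the minima at the two ends of the path at B3LYP-D3(BJ)/def2-SVP in the gas phase.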